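`C/[CH:9]=[CH:5]/[CH:1]=[CH2:6].N#CCOC(=O)[CH:7]=[CH2:4]`

The ring of six reacting atoms runs C9, C5, C1, C6, C7, C4, and this is the reaction that builds it: `C/[CH:9]=[CH:5]/[CH:1]=[CH2:6].N#CCOC(=O)[CH:7]=[CH2:4]>>C[C@H:9]1[CH:5]=[CH:1][CH2:6][C@H:7](C(=O)OCC#N)[CH2:4]1`. One partner is an open-chain diene, with double bonds C6-C1 and C5-C9 joined through C1-C5. C6 is a methylene end, C1 and C5 each carry one hydrogen, and C9 carries one hydrogen and a methyl group. The other partner is an acrylate ester, with its double bond at C7-C4. C4 is a methylene end, and C7 carries one hydrogen and the ester carbonyl group, whose single-bonded oxygen leads on to a methylene bearing a cyano group. C6-C7 forms at one end of the diene, and C9-C4 forms at the other, in the same step. C6-C1 drops to a single bond, C5-C9 drops to a single bond, C7-C4 drops to a single bond, and C1-C5 rises to a double bond. The transition state is exo and s-cis, with the oxygen of the carbonyl group on C7 on the same side of its bond to C7 as the double bond C7-C4. New in the product is a six-membered carbon ring in which C9 bears the methyl group and C7 bears the ester group. The numbers of 50 reactions of our own computing, each, as drawn, a Diels-Alder reaction, stand together on a card (a summary in numbers, counted over reactions of one class) of this reaction's class; they all pair itaconic anhydride or a monosubstituted alkene with a 1-substituted or 2-substituted open-chain diene, or a 1,1-disubstituted alkene with a 2-substituted one; for each the path counted is the one that puts the dienophile's carbonyl group on its double bond exo (away from the diene's inner carbons) and places the carbon that bears it 1,3 to the diene's substituted carbon on the new ring. At ωB97M-V/def2-TZVP//B3LYP-D3(BJ)/def2-SVP in the gas phase, all energies are electronic; a barrier counts from the separated molecules. The barriers on the card centre on a median of 16.7 kcal/mol and, for eight of ten, stay between 15.3 kcal/mol and 22.0 kcal/mol. For a member left out, the estimate by the others' median lies 2.0 kcal/mol from its calculated barrier on the mean; it comes within two kcal/mol for 72% of the members. The card's estimate for this reaction, made without it, comes to 16.7 kcal/mol. Computed, this reaction's barrier comes to 15.9 kcal/mol. This reaction's barrier falls inside the span of eight of ten of the card's barriers. The estimate is 0.8 kcal/mol too high; this miss is smaller than the card's mean error, 2.0 kcal/mol. The two forming bonds go by length on the card: the shorter of each reaction with the shorter ones, the longer with the longer; at the saddle point, the shorter forming bond (C9-C4 here) measures 2.05 Å to 2.13 Å in eight of ten of the card's reactions, 2.10 Å by the card's estimate and 2.10 Å in the calculation; the longer forming bond (C6-C7 here) measures 2.39 Å to 2.50 Å in eight of ten of the card's reactions, 2.46 Å by the card's estimate and 2.42 Å in the calculation.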